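An ethyl group on one nitrogen, a methyl group on the other nitrogen and a methylene end on each molecule are what sit at the reacting atoms in `CC[N+:3](=[CH2:9])[O-:5].C[N:8]=[CH2:7]>>CC[N:3]1[CH2:9][N:8](C)[CH2:7][O:5]1`. As drawn, from left to right, this step is a 1,3-dipolar cycloaddition of a nitrone to an imine. The nitrone `CC[N+:3](=[CH2:9])[O-:5]` offers three atoms to the step, C9, N3 and O5 in that sequence. N3 carries the ethyl group and a formal positive charge, and it is joined to C9 by a double bond and to O5 by a single bond. O5 carries a formal negative charge, and C9 bears two hydrogens. The imine `C[N:8]=[CH2:7]` offers two atoms, N8 and C7, joined by a double bond. N8 carries the methyl group, and C7 bears two hydrogens. Two bonds form in this step: C9-N8 joins the nitrone carbon to the imine nitrogen, and O5-C7 joins the nitrone oxygen to the imine carbon. In the same step, C9-N3 drops to a single bond and N8-C7 drops to a single bond. The transition state is endo, and at it the reacting atoms form a ring of five atoms. The product `CC[N:3]1[CH2:9][N:8](C)[CH2:7][O:5]1` holds a new five-membered ring of two carbons, two nitrogens and one oxygen. N3, now neutral, bears the ethyl group, C9 and O5; N8 bears the methyl group, C9 and C7; O5, also neutral, links N3 to C7. On geometries from B3LYP-D3(BJ)/def2-SVP throughout: electronic energies in the gas phase, with barriers from the separated molecules. 5.7 kcal/mol at B3LYP-D3(BJ)/def2-SVP, 9.9 kcal/mol at ωB97M-V/def2-TZVP: this step's barrier moves by +4.2 kcal/mol between the two. Over 56 steps of the class, computed alike, that change has a median of +3.3 kcal/mol; its middle eight tenths run from +2.1 kcal/mol to +4.5 kcal/mol: this step lies inside that span. The barrier at B3LYP-D3(BJ)/def2-SVP with the class's median added came within 1.2 kcal/mol of the barrier at ωB97M-V/def2-TZVP in eight of ten or more of these steps: allow for as much on a next step of the class. For this step too the sum came within the allowance: 9.0 kcal/mol, 0.9 kcal/mol from its barrier at ωB97M-V/def2-TZVP; taken as it is, the barrier at B3LYP-D3(BJ)/def2-SVP misses that at ωB97M-V/def2-TZVP by 4.2 kcal/mol; this step is itself among the 56 steps counted.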